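Notes to self. Bonds to track in `O=c1o[cH:5][cH:6][cH:7][cH:2]1.COB(OC)[C:8]#[CH:3]>>COB(OC)[C:8]1=[CH:3][C@@H:2]2C(=O)O[C@H:5]1[CH:6]=[CH:7]2`: C2-C3 and C5-C8 form, and as drawn no bond breaks outright. As drawn, from left to right, this step is a Diels-Alder reaction of a 2-pyrone with an alkyne.

Reading the labels: in the pyrone, C2 is the ring carbon bonded to the carbonyl carbon, and C5 is the ring carbon bonded to the ring oxygen. In the alkyne, C8 carries the boron with its two methoxy groups and C3 carries the hydrogen. The drawn bonds around these atoms change too. C3-C8 goes from triple to double. C2-C7 drops to a single bond, C6-C5 drops to a single bond, and C7-C6 rises to a double bond. The carbonyl carbon and the ring oxygen stay bonded to each other and end up as a bridge between C2 and C5.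

Questions to keep open. How high is the saddle point that links these partners to the product? Counted from what? If the structures stay put and only the energy method changes, how far does the answer move? And where does the path end up?

Now the numbers. What follows is electronic energy at ωB97M-V/def2-TZVP on geometries from B3LYP-D3(BJ)/def2-SVP in the gas phase, with each barrier counted from the separated molecules, wherever nothing else is named.

From the separated molecules, the saddle point has a barrier of 20.2 kcal/mol in electronic energy above the separated molecules at ωB97M-V/def2-TZVP//B3LYP-D3(BJ)/def2-SVP in the gas phase. The partners also form a complex, the minimum at the reactant end of the path, and that gives a second starting point. From that complex, the same saddle point has a barrier of 26.2 kcal/mol in electronic energy above the complex of the two partners at ωB97M-V/def2-TZVP//B3LYP-D3(BJ)/def2-SVP in the gas phase.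

The gap between the two zeros can also be read at the level that gave the geometries. Counted from the complex of the two partners the barrier in electronic energy at B3LYP-D3(BJ)/def2-SVP in the gas phase is 8.3 kcal/mol higher than counted from the separated molecules. Keep basis-set superposition in mind: with a double-zeta basis, partners that sit close use each other's basis functions, so the complex and the saddle point both come out a few kcal/mol too low relative to the separated molecules.

Next, leave the structures alone and change only the method for the energy. One set of structures, the saddle point and the minima on both sides as optimised at B3LYP-D3(BJ)/def2-SVP, gives a barrier in electronic energy above the separated molecules in the gas phase of 15.7 kcal/mol at B3LYP-D3(BJ)/def2-SVP, 24.9 kcal/mol at B3LYP/6-31G(d), 19.5 kcal/mol at B3LYP-D3(BJ)/def2-TZVP, 22.6 kcal/mol at ωB97X-D/def2-TZVP and 20.2 kcal/mol at ωB97M-V/def2-TZVP. Each of those entries also stands as a shift from the geometry's own level. Keeping the functional and changing the basis set, in electronic energy in the gas phase, the change from B3LYP-D3(BJ)/def2-SVP to B3LYP-D3(BJ)/def2-TZVP//B3LYP-D3(BJ)/def2-SVP raises the barrier, counted from the separated molecules, by 3.8 kcal/mol. Swapping the functional as well, in electronic energy in the gas phase, the change from B3LYP-D3(BJ)/def2-SVP to ωB97X-D/def2-TZVP//B3LYP-D3(BJ)/def2-SVP raises the barrier, counted from the separated molecules, by 6.9 kcal/mol. One shift remains: in electronic energy in the gas phase, the change from B3LYP-D3(BJ)/def2-SVP to B3LYP/6-31G(d)//B3LYP-D3(BJ)/def2-SVP raises the barrier, counted from the separated molecules, by 9.2 kcal/mol.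

Last question, where the step leads. The path ends at `COB(OC)[C:8]1=[CH:3][C@H:2]2[CH:7]=[CH:6][C@@H:5]1OC2=O`, with the boron still on C8. The step has a reaction energy that comes to -28.5 kcal/mol in electronic energy between the minima at the two ends of the path at ωB97M-V/def2-TZVP//B3LYP-D3(BJ)/def2-SVP in the gas phase. It also has a reaction energy that comes to -24.4 kcal/mol in electronic energy between the minima at the two ends of the path at B3LYP-D3(BJ)/def2-SVP in the gas phase.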